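At the reactant end of the path, before any bond has started to change, two ketenes are present, each with its chain of carbon, carbon and oxygen joined by two double bonds intact. The step as drawn is `FC=[C:6]=[O:5].O=[C:7]=[CH:4]C(F)(F)F>>O=[C:7]1[O:5]/[C:6](=C\F)[C@H:4]1C(F)(F)F`. As drawn, from left to right, this step is a [2+2] cycloaddition of two ketenes to a 4-alkylidene beta-lactone (the diketene type).

Fluoroketene, `FC=[C:6]=[O:5]`, has C6 as its central carbon, double-bonded to O5 on one side and on the other to an unlabelled carbon that carries a fluorine atom and a hydrogen atom. Trifluoromethylketene, `O=[C:7]=[CH:4]C(F)(F)F`, has C7 as its central carbon, double-bonded to an unlabelled oxygen atom on one side and to C4 on the other. C4 is the end carbon of this ketene and bears a hydrogen atom and a trifluoromethyl group. The reacting atoms are C4, C6, C7 and O5. The trifluoromethyl group stands directly on C4, with its three fluorine atoms on the carbon next to C4. The fluorine atom of fluoroketene stands on the carbon next to C6, one bond away from that reacting atom. C7 bears its own oxygen atom and no further group, and O5 is bonded to C6 alone. No formal charge appears in any of the three structures.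

Two bonds form between the ketenes. C4-C6 forms and joins the end carbon of trifluoromethylketene to the central carbon of fluoroketene. C7-O5 forms and joins the central carbon of trifluoromethylketene to the oxygen atom of fluoroketene. No bond breaks as drawn: C4-C7 drops to a single bond, and C6-O5 drops to a single bond.

The product, `O=[C:7]1[O:5]/[C:6](=C\F)[C@H:4]1C(F)(F)F`, holds a four-membered ring. Its ring atoms run C7, O5, C6, C4 and close from C4 back to C7. O5 is the ring oxygen, bonded to C7 and C6. C7 keeps its unlabelled oxygen atom as a carbonyl group outside the ring. C6 carries a carbon-carbon double bond outside the ring, to the carbon that still bears the fluorine atom and the hydrogen atom. C4 keeps its hydrogen atom and its trifluoromethyl group, and with C6 and C7 as its ring neighbours it is a stereocentre as drawn.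

At B3LYP-D3(BJ)/def2-SVP in the gas phase: electronic energies, counted from the complex of the two partners; a bond's progress is the share made of its change in Wiberg bond order between the path's two ends. The step has a barrier of 20.6 kcal/mol and a reaction energy of -33.2 kcal/mol. At the saddle point C4-C6 measures 1.65 Å (bond order 0.71) and C7-O5 measures 2.48 Å (bond order 0.15). There the two forming bonds have come 43% of their way on the mean; in its class, 251 steps computed alike, the median is 33% and eight of ten lie between 26% and 44%: this step lies at the upper edge of that span, within a point of its end. These steps split at their median reaction energy, -30.8 kcal/mol: the more downhill half has its saddle points at a median of 28%, the other half at 39%: in this class the bonds have come less far at the saddle points of the more downhill steps; this step is of the more downhill half. The 87 classes computed alike, cut in three by their median reaction energies: in the most downhill third (-107.9 kcal/mol to -31.5 kcal/mol) the classes' saddle points lie at a median of 27%, in the middle third at 39%, in the third at the uphill end (-9.5 kcal/mol to +39.7 kcal/mol) at 51%; this step's class, at -30.8 kcal/mol, is of the middle third; for related steps textbooks know this direction, the more downhill the earlier the saddle point, as the Hammond postulate. Over the steps of this step's class the bond in C4-C6's place is the further along at the saddle point in 97 of every 100, the one in C7-O5's place in 0; in 3 the two are level or no call can be made; in this step C4-C6 is the further along. On a next step of this step's class allow for 11 points to either side of the class's median: eight of ten or more of its steps lie within that; less far the more downhill that next step is.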